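Handed `C[n:3]1[n:8][n:9][c:5](-c2cccc(Cl)c2)[n:1]1>>C[N-:3][N+:1]#[C:5]c1cccc(Cl)c1.[N:8]#[N:9]`, a forecaster would first think that the five-membered ring has to open. The step drawn here, read from left to right, is a loss of dinitrogen from a 2,5-disubstituted tetrazole to a nitrile imine. Read as drawn, the ring holds four nitrogen atoms and one carbon. N3 bears the methyl group, C5 bears the chlorophenyl group, and N1 links those two atoms. Two bonds must break, C5-N9 and N3-N8, and the pair N8 and N9 leaves as dinitrogen.

What would such a step cost? The forecaster reasoned that the price would be the stabilisation of the ring, repaid only in part by the triple bond of dinitrogen and the new carbon-nitrogen triple bond. The forecaster inferred a barrier from that balance. The forecaster judged that the products would lie above the reactant in electronic energy, so the transition state should be late.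

Which bond should stretch further? The forecaster mistakenly reasoned that the carbon-nitrogen bond would be weaker than the nitrogen-nitrogen bond of the ring, when the nitrogen-nitrogen bond is in fact the weaker of the two. The forecaster argued that the carbon side would gain the most from the new triple bond. It expected C5-N9 to be stretched further than N3-N8 at the transition state, with both stretched beyond their ring values.

How long are these bonds, then? In the calculation the path starts with C5-N9 measuring 1.36 Å at the reactant end of the path, and next comes C5-N9 measuring 1.83 Å at the transition state. The forecast of 2.10 Å for C5-N9 came out 0.27 Å too long. The other breaking bond comes next, with N3-N8 measuring 1.33 Å at the reactant end of the path, then N3-N8 measuring 2.16 Å at the transition state. The forecast of 1.95 Å for N3-N8 came out 0.21 Å too short.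

A distance alone says nothing certain about how much bonding is left, so a second measure has to be brought in. By bond order is meant the Wiberg bond order in the IAO basis, by charge the IAO charge, at B3LYP-D3(BJ)/def2-SVP. The bond order of N3-N8 at the transition state, 0.32, is smaller than that of C5-N9, 0.50. The fragments taking shape show a C5-N1 bond order of 1.85 at the transition state and an N8-N9 bond order of 2.53. The methyl-bearing atom is worth a check as well, and the optimised structures give 0.15 e on N3 at the reactant end of the path, then -0.17 e on N3 at the transition state.

How far along its way does the saddle point stand? That has to be asked of each breaking bond in turn. C5-N9 has covered 63% of the way to its product bond order, and N3-N8 has covered 75% of the way to its product bond order. On average the two breaking bonds stand at 69% of their change in bond order, and the calculation adds a synchronicity of 0.91 at the transition state. The blind forecast that the transition state would be late holds: the saddle point is late. One more thing needs stating about the route itself: the path has a single stage.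

What remains is the energy, and its terms must be fixed before any figure can mean anything. Barriers are counted from the reactant at its lowest located minimum; unless something else is named they are given in electronic energy, in the gas phase, at ωB97X-D/def2-SVP//B3LYP-D3(BJ)/def2-SVP. On the side of the products stands a reaction energy in electronic energy between the separate, relaxed molecules of the two sides at ωB97X-D/def2-SVP//B3LYP-D3(BJ)/def2-SVP in the gas phase that comes to 36.1 kcal/mol. The height of the saddle point is the last thing to ask for, and the calculation gives a barrier in electronic energy above the reactant at its lowest located minimum at ωB97X-D/def2-SVP//B3LYP-D3(BJ)/def2-SVP in the gas phase that comes to 56.0 kcal/mol. The blind forecast of 42.0 kcal/mol for the barrier in electronic energy above the reactant at its lowest located minimum at ωB97X-D/def2-SVP//B3LYP-D3(BJ)/def2-SVP in the gas phase came out 14.0 kcal/mol too low. On the same geometries the more reliable ωB97M-V/def2-TZVP gives this step a reaction energy of +29.0 kcal/mol. ωB97X-D/def2-SVP puts the barriers of this class too high, and here B3LYP-D3(BJ)/def2-SVP happens to be the better guide: in the gas phase it gives this step an electronic barrier of 44.4 kcal/mol above the reactant at its lowest located minimum.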